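A: Here is the molecule: `c1ccc(-c2nc3c(cc2)[c:2]([NH:5][C:1](=[O:6])[CH3:3])c(C(=O)N)s3)cc1OC`.

B: Begin at the methoxy group. It sits on a benzene ring, and that ring is bonded to a pyridine ring fused to a thiophene ring.

A: The thiophene ring carries a primary carboxamide on a carbon beside its sulfur, and the neighbouring ring carbon is C2.

B: From C2 the walk goes to N5, which holds H5 and joins C1. C1 carries O6 and the methyl group C3.

A: The moving part is C1-N5, with the acetyl group on one side and the fused rings on the other. What kind of step is that?

B: The step is a rotation about the bond from carbon to nitrogen in an N-aryl amide.

A: What happens to the groups on N5?

B: H5 and C2 trade places: H5 is on the side of O6 before the turn, C2 after the turn.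

A: Where do the figures come from?

B: Both energies and geometries come from the neural network potential OrbMol v2.

A: Before those figures came a blind forecast, made from the drawing and the motion alone.

B: The forecaster saw H5 on the side of O6 and took the start for the less common cis amide, with the ring pushed toward the methyl group. C2 lay flanked by the carboxamide and the ring-fusion position with its peri hydrogen, and the forecaster reasoned that this crowding forced the ring out of the amide plane in the start form. The end form, with the ring beside O6, was judged the lower one, helped by a mildly attractive contact between O6 and a nearby hydrogen and by a bond from H5 to the carboxamide oxygen. The forecaster traced the barrier to the loss of donation from the nitrogen into the carbonyl during the turn. The electron-poor heteroaryl group, competing for that electron pair, was thought to weaken the partial double bond a little. Counting from the higher cis start, the forecaster then placed the barrier below the value for a secondary anilide leaving its stable trans form. At the transition state the forecaster pictured the nitrogen going pyramidal and the axis stretching almost to a single-bond length.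

A: What did the calculation find for the energies?

B: The scale is gas-phase electronic energy, from the starting form. It gives a 10.5 kcal/mol barrier. The path was followed from one starting conformer.

A: And the ends of the path?

B: The end lies 5.2 kcal/mol below the start. The same profile gives 15.7 kcal/mol for the reverse step.

A: How did the forecast do on those?

B: The guess of 12.5 kcal/mol for the barrier proved 2.0 kcal/mol too high. On end minus start the forecaster named -3.5 kcal/mol, which is 1.7 kcal/mol too high.

A: Was the other way over the top computed?

B: Just one of the two paths over the top was followed.

A: How do the torsion angles run?

B: The torsion angle O6-C1-N5-H5 reads 71° at the saddle point, against about 20° before the turn and about 160° after the turn. The torsion angle O6-C1-N5-C2 moves from about 175° through -80° at the saddle point to about 10°. At the saddle point both groups on N5 lean toward O6, one on each face of the carbonyl plane.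

A: Does anything else turn?

B: C2-N5 turns as well on the way.

A: How does the axis behave?

B: C1-N5 is 1.39 Å before the turn, 1.44 Å in the transition state and 1.38 Å after the turn. The forecast of 1.44 Å for the axis at the saddle point met the computed value.

A: And the bonds beside it?

B: At the saddle point C1-O6 reads 1.20 Å; it is 1.21 Å before the turn and 1.21 Å after the turn. C1-C3 moves from 1.51 Å before the turn to 1.50 Å at the saddle point and to 1.51 Å after the turn.

A: What about the geometry at the nitrogen itself?

B: The total of the bond angles around N5 reads about 355° in the transition structure, against 354° before the turn and 355° after the turn. The nitrogen stays nearly flat, so the guess that it would go pyramidal did not hold.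

A: What was the method trained on?

B: The potential was built to copy ωB97M-V with def2-TZVPD.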